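Two molecules of dichloroketene meet. One, `O=[C:5]=[C:9](Cl)Cl`, has the oxygen on C5 and two chlorine atoms on the neighbouring C9. The other, `O=[C:8]=[C:6](Cl)Cl`, has the oxygen on C8 and two chlorine atoms on C6. The product `O=[C:5]1[C:9](Cl)(Cl)[C:8](=O)[C:6]1(Cl)Cl` is a four-membered ring in which the carbonyl carbons C5 and C8 alternate with the chlorine-bearing carbons C9 and C6. Two bonds form, C9-C8 and C5-C6. C9-C5 drops to a single bond, and C6-C8 drops to a single bond.

How high does the path climb on its way to that ring? The saddle point and the minima on both sides were optimised at B3LYP-D3(BJ)/def2-SVP, and every other level here is a single point on those structures. Energies are given in electronic energy at B3LYP-D3(BJ)/def2-SVP in the gas phase, unless something else is named, and a barrier is counted from the separated molecules. For the step, the calculation gives a barrier in electronic energy above the separated molecules at B3LYP-D3(BJ)/def2-SVP in the gas phase that comes to 7.8 kcal/mol.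

What do the other levels give for the same saddle point? The first single point leaves out the dispersion term and shows a barrier in electronic energy above the separated molecules at B3LYP/def2-SVP//B3LYP-D3(BJ)/def2-SVP in the gas phase that comes to 15.7 kcal/mol. A change of basis set alone brings a barrier in electronic energy above the separated molecules at B3LYP-D3(BJ)/6-31G(d)//B3LYP-D3(BJ)/def2-SVP in the gas phase that comes to 9.5 kcal/mol. Turning to another functional and basis set, the calculation has a barrier in electronic energy above the separated molecules at PBE0-D3(BJ)/def2-TZVP//B3LYP-D3(BJ)/def2-SVP in the gas phase that comes to 9.5 kcal/mol. Next stands a barrier in electronic energy above the separated molecules at M06-2X/def2-TZVP//B3LYP-D3(BJ)/def2-SVP in the gas phase that comes to 13.4 kcal/mol. The last of the levels brings a barrier in electronic energy above the separated molecules at ωB97X-D/6-311+G(d,p)//B3LYP-D3(BJ)/def2-SVP in the gas phase that comes to 15.0 kcal/mol.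

What of the whole step, from the two separate ketene molecules to the ring? The level of the geometry gives a -40.0 kcal/mol reaction energy in electronic energy between the separate, relaxed molecules of the two sides at B3LYP-D3(BJ)/def2-SVP in the gas phase. The single point with the dispersion term left out has a -32.5 kcal/mol reaction energy in electronic energy between the separate, relaxed molecules of the two sides at B3LYP/def2-SVP//B3LYP-D3(BJ)/def2-SVP in the gas phase. The change of basis set brings a -41.6 kcal/mol reaction energy in electronic energy between the separate, relaxed molecules of the two sides at B3LYP-D3(BJ)/6-31G(d)//B3LYP-D3(BJ)/def2-SVP in the gas phase. With the next functional and basis set comes a -40.4 kcal/mol reaction energy in electronic energy between the separate, relaxed molecules of the two sides at PBE0-D3(BJ)/def2-TZVP//B3LYP-D3(BJ)/def2-SVP in the gas phase. After it stands a -35.4 kcal/mol reaction energy in electronic energy between the separate, relaxed molecules of the two sides at M06-2X/def2-TZVP//B3LYP-D3(BJ)/def2-SVP in the gas phase. The last of the levels brings a -41.3 kcal/mol reaction energy in electronic energy between the separate, relaxed molecules of the two sides at ωB97X-D/6-311+G(d,p)//B3LYP-D3(BJ)/def2-SVP in the gas phase.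

How far, then, does each barrier lie from the one at the level of the geometry? Take the dispersion term on its own: at B3LYP-D3(BJ)/def2-SVP, in electronic energy, the D3(BJ) dispersion term lowers the barrier, counted from the separated molecules, by 7.9 kcal/mol. As for the basis set, in electronic energy in the gas phase, the change from B3LYP-D3(BJ)/def2-SVP to B3LYP-D3(BJ)/6-31G(d)//B3LYP-D3(BJ)/def2-SVP raises the barrier, counted from the separated molecules, by 1.7 kcal/mol. Among the remaining levels, in electronic energy in the gas phase, the change from B3LYP-D3(BJ)/def2-SVP to PBE0-D3(BJ)/def2-TZVP//B3LYP-D3(BJ)/def2-SVP raises the barrier, counted from the separated molecules, by 1.7 kcal/mol. Next in the same order, in electronic energy in the gas phase, the change from B3LYP-D3(BJ)/def2-SVP to M06-2X/def2-TZVP//B3LYP-D3(BJ)/def2-SVP raises the barrier, counted from the separated molecules, by 5.6 kcal/mol. And for the last of them, in electronic energy in the gas phase, the change from B3LYP-D3(BJ)/def2-SVP to ωB97X-D/6-311+G(d,p)//B3LYP-D3(BJ)/def2-SVP raises the barrier, counted from the separated molecules, by 7.1 kcal/mol.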